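The forecaster had the drawn structures and the list of bonds that change. The numbers of the calculation stayed hidden from it. What it saw in the drawing was this reaction: `[CH2:2]=[NH+:1][CH2-:4].Fc1ccccc1C[C:6]#[CH:7]>>Fc1ccccc1C[C:6]1=[CH:7][CH2:2][NH:1][CH2:4]1`.

As drawn, from left to right, this step is a 1,3-dipolar cycloaddition of an azomethine ylide to an alkyne.

Partner A is `[CH2:2]=[NH+:1][CH2-:4]`, which bears N1, C2 and C4, and partner B is `[CH:7]#[C:6]Cc1ccccc1F`, which bears C6 and C7. In partner A, N1 sits between the two carbon ends C2 and C4; N1 carries the positive formal charge and C4 the negative one. In partner B, C6 and C7 are joined by the triple bond. C7 carries a hydrogen, and C6 carries the methylene group that leads to the fluorinated benzene ring. The new bonds are C2-C7 and C4-C6, so a ring of five atoms closes: N1, C2, C7, C6 and C4. The drawn product has a double bond between C6 and C7, and N1 is joined to C2 and C4 by single bonds.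

How high should the climb be? The forecaster reasoned that unsubstituted partner A would be a very strong dipole with a small gap to the empty orbitals of partner B. It thought the alkyne would be unactivated because the fluorinated ring would stand too remote to conjugate with the triple bond. The addition should be fast but should still have a barrier. The forecaster argued that the loss of translational and rotational freedom on the way to an ordered transition state would add to the free-energy cost. The forecaster concluded that these factors would settle the height of the climb above the complex.

How long should the two forming bonds be at the transition state? The forecaster reasoned that a symmetric partner A and a mildly polarized alkyne would give two distances close to each other with a slight bias. It expected C2-C7 to be the shorter of the two because C7 would be the unsubstituted end and slightly more electrophilic. It expected both distances to be long.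

And where on the path should the transition state lie? The forecaster reasoned that a strongly exothermic reaction and a highly reactive partner A would place it early.

The calculation now takes over, and its terms come at the start. Unless something else is named, an energy here is a free energy (harmonic, 1 M) at ωB97M-V/def2-TZVP on geometries from B3LYP-D3(BJ)/def2-SVP in the gas phase and a barrier is counted from the complex of the two partners.

For the climb, the calculation arrives at a barrier of 10.2 kcal/mol at ωB97M-V/def2-TZVP//B3LYP-D3(BJ)/def2-SVP in the gas phase, in free energy (harmonic, 1 M), above the complex of the two partners. The blind forecast of 16.0 kcal/mol for the barrier in free energy (harmonic, 1 M) above the complex of the two partners at ωB97M-V/def2-TZVP//B3LYP-D3(BJ)/def2-SVP in the gas phase came out 5.8 kcal/mol too high.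

The other end of the path is the next matter. The step comes with a -73.6 kcal/mol reaction energy at ωB97M-V/def2-TZVP//B3LYP-D3(BJ)/def2-SVP in the gas phase, in free energy (harmonic, 1 M), between the minima at the two ends of the path.

Now the geometry of the saddle point. At the terminal carbon, the optimised structure has C2-C7 measuring 2.51 Å at the transition state. The forecast of 2.22 Å for C2-C7 came out 0.29 Å too short.

At the carbon that carries the side chain, the same structure has C4-C6 measuring 2.50 Å. The forecast of 2.38 Å for C4-C6 came out 0.12 Å too short, which counts as a hit.

For scale, the product has C2-C7 measuring 1.51 Å at the product end of the path and C4-C6 measuring 1.52 Å.

How far have the bonds come at the saddle point? By bond order is meant the Wiberg bond order in the IAO basis, by charge the IAO charge, at B3LYP-D3(BJ)/def2-SVP. The two new bonds carry a C2-C7 bond order of 0.21 at the transition state and a C4-C6 bond order of 0.20. The bonds present in the partners carry a C2-N1 bond order of 1.36, an N1-C4 bond order of 1.36 and a C7-C6 bond order of 2.65.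

Charge between the partners is the next matter. At this point partner A has given up 0.13 e of charge at the transition state, and partner B has taken up 0.13 e of charge at the transition state.

What remains is the course of the bond changes and the place of the saddle point on the path. Along the path the bonds change in one stage, and along the path C2-C7 and C4-C6 change together. C2-C7 and C4-C6 are about equally far along at the transition state. C2-C7 has covered 21% of the way to its product bond order at the transition state, and C4-C6 has covered 20% of the way to its product bond order. On average the two forming bonds stand at 20% of their change in bond order. The blind forecast that the transition state would be early holds: this is an early transition state.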